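`COC(=O)[C:4]1=[CH:7][C@H:9]2C[C@@](C)(SC)[C@@H:6]1[O:3][C:1]2=O`

A methyl ester group sits on C4 in the reaction `COC(=O)[C:4]1=[CH:7][C@H:9]2C[C@@](C)(SC)[C@@H:6]1[O:3][C:1]2=O>>COC(=O)[C:4]1=[CH:6][C@](C)(SC)C[CH:9]=[CH:7]1.O=[C:1]=[O:3]`. C4 is a ring carbon with a double bond to C7, and C7 bears one hydrogen. On its other side C4 is joined to C6, which bears one hydrogen and the ring oxygen O3. The next ring atom beyond C6 is a quaternary carbon with a methyl group and a methylthio group. A methylene group joins this quaternary carbon to C9, which bears one hydrogen and closes the carbon ring by its bond to C7. The carbon ring of the reactant holds six atoms. C9 is also joined to the carbonyl carbon C1, and C1 is joined to O3, so a carbonyl-oxygen link of two atoms runs from C9 to C6 across the carbon ring. In the reaction, C9-C1 breaks and C6-O3 breaks, which frees C1 and O3 as carbon dioxide, where O3-C1 rises to a double bond. In the carbon ring, C4-C6 rises to a double bond, C9-C7 rises to a double bond and C7-C4 drops to a single bond. The product is a ring diene running along C6, C4, C7 and C9, with one hydrogen on each of C6, C7 and C9.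

This reaction's class has a card (the numbers of one class's reactions, counted together), which rests on 30 reactions of our own computing; each is, as drawn, a retro-Diels-Alder loss of carbon dioxide from the bicyclic adduct of a 2-pyrone and an alkene; these reactions all start from the adduct of 2-pyrone or methyl 2-pyrone-5-carboxylate and a 1,1-disubstituted alkene. Energies are electronic energies at ωB97M-V/def2-TZVP//B3LYP-D3(BJ)/def2-SVP in the gas phase; a barrier counts from the minimum at the reactant end of the path. The card's barriers have a median of 38.0 kcal/mol; eight of ten lie between 35.9 kcal/mol and 39.7 kcal/mol. On its own members, one left out at a time, the card's estimate errs by 1.2 kcal/mol on the mean and stays within two kcal/mol for 80% of them. The card's estimate for this reaction, made without it, comes to 38.1 kcal/mol. The barrier that the calculation finds for this reaction is 34.7 kcal/mol. This barrier lies under the lower end of the span in which eight of ten of the card's barriers lie. The estimate came out 3.4 kcal/mol too high, a miss larger than the card's mean error of 1.2 kcal/mol. At the saddle point, for C9-C1 eight of ten of the card's reactions have 1.77 Å to 1.84 Å, the card estimates 1.82 Å, and the calculation gives 1.77 Å; for C6-O3 eight of ten of the card's reactions have 2.11 Å to 2.23 Å, the card estimates 2.16 Å, and the calculation gives 2.19 Å.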